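In the reaction as drawn, `CC(=O)[N-:8][N+:4](C)=[CH2:1].CN(C)[CH:9]=[CH2:5]>>CC(=O)[N:8]1[N:4](C)[CH2:1][C@H:9](N(C)C)[CH2:5]1`, an acetyl group sits on N8 and a methyl group on N4, and the dimethylamino group sits on C9 of the alkene.

The step drawn here, read from left to right, is a 1,3-dipolar cycloaddition of an azomethine imine to an alkene.

The azomethine imine `[CH2:1]=[N+:4](C)[N-:8]C(C)=O` is an open chain with N8, N4 and C1 in a row. N8 carries the formal negative charge and has two bonds, one to N4 and one to the carbonyl carbon of the acetyl group. N4 carries the formal positive charge. It is joined to N8, to its methyl group and, by a double bond, to C1. C1 is a methylene end with two hydrogens.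

The alkene `[CH2:5]=[CH:9]N(C)C` has two carbons joined by a double bond. C9 bears one hydrogen and the dimethylamino group, whose nitrogen is attached directly to the double bond. C5 is a methylene end with two hydrogens.

Two bonds form between the molecules. C1-C9 joins the methylene end of the azomethine imine to the alkene carbon that bears the dimethylamino group, and N8-C5 joins the acetyl-bearing nitrogen to the methylene end of the alkene. In the same step, C1-N4 drops to a single bond and C9-C5 drops to a single bond.

The product `CC(=O)[N:8]1[CH2:5][C@@H:9](N(C)C)[CH2:1][N:4]1C` is a five-membered ring of N8, N4, C1, C9 and C5, with the two nitrogens side by side. The formal charges on N8 and N4 are gone. N8 keeps the acetyl group, N4 keeps the methyl group, and C9, now a stereocentre, bears the dimethylamino group and one hydrogen.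

Geometries from B3LYP-D3(BJ)/def2-SVP; on them electronic energies in the gas phase, barriers from the separated molecules.

The barrier of this step: 19.3 kcal/mol at M06-2X/def2-TZVP; 18.8 kcal/mol at ωB97M-V/def2-TZVP; the move, -0.5 kcal/mol.

Its class, 95 steps computed alike, has a median of -0.2 kcal/mol for that change, with eight of ten from -0.7 kcal/mol to +0.1 kcal/mol: this step lies inside that span.

A small median move, -0.2 kcal/mol: on a next step of this class computed alike allow for 0.5 kcal/mol around the barrier at M06-2X/def2-TZVP with the median added: so near the sum came to the barrier at ωB97M-V/def2-TZVP in eight of ten or more of these steps.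

Tried on this step: 19.1 kcal/mol expected, 18.8 kcal/mol found at ωB97M-V/def2-TZVP: off by 0.3 kcal/mol, inside the allowance.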